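`FC(F)(F)C[C:9](CC(F)(F)F)=[O+:1][O-:8].[OH2:4]>>FC(F)(F)C[C:9](CC(F)(F)F)([O:1][OH:8])[OH:4]` and `C[C:9](C)=[O+:1][O-:8].[OH2:4]>>C[C:9](C)([O:1][OH:8])[OH:4]`.

The two reactions shown share their class: either one, taken from left to right as drawn, is an addition of the O-H bond of a single water or alcohol molecule across a carbonyl oxide, computed in the gas phase.

A single change separates the two reactions: one hydrogen on each of the two carbons attached to C9 in the hydrogen member is a trifluoromethyl group in the trifluoromethyl member. The left-hand side of each reaction holds two molecules. One is the carbonyl oxide, in which C9 is doubly bonded to O1, O1 carries a positive formal charge, and O8, singly bonded to O1, carries a negative formal charge. The other is water, with O4 bonded to H4. The right-hand side of each reaction is one uncharged molecule, in which C9 is singly bonded to O4, a hydroxyl oxygen, and to O1, and the former H4 stands on O8. Two bonds are new, C9-O4 and O8-H4. O4-H4 is gone, and C9-O1 drops to a single bond. On both sides, each trifluoromethyl group stands on a carbon next to C9, so it sits one carbon away from C9 and on no atom whose bonds change. The hydrogens of the hydrogen member occupy that same position, on the two methyl carbons.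

The four reaction energies are electronic energies, computed at B3LYP-D3(BJ)/def2-SVP; in the solvent model no structure is relaxed again: reactants and products stand as optimised in the gas phase; reaction energies are ranked with their signs, the more negative being the lower, and not ranked at 1.0 kcal/mol or less apart; one definition serves both members: right-hand side less left-hand side, taken between the separate, relaxed molecules of the two sides.

For the reaction energy in the gas phase the calculation returns -49.6 kcal/mol for the trifluoromethyl member and -44.1 kcal/mol for the hydrogen member; the two differ by 5.5 kcal/mol, with the trifluoromethyl member the lower.

In a conductor-like polarizable continuum model of acetonitrile, -43.6 kcal/mol is computed as the reaction energy of the trifluoromethyl member, -36.5 kcal/mol as that of the hydrogen member; the trifluoromethyl member's reaction energy is the lower of the two, by 7.1 kcal/mol.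

Subtracting the trifluoromethyl member's reaction energy from the hydrogen member's gives the energy of a formal exchange: the hydrogen member's reaction forwards, the trifluoromethyl member's backwards.

Putting the conductor-like model of acetonitrile in place of the gas phase shifts the trifluoromethyl member's reaction energy by +6.0 kcal/mol and the hydrogen member's by +7.6 kcal/mol; the difference was +5.5 kcal/mol and becomes +7.1 kcal/mol: a change of 1.6 kcal/mol.

The count for this class covers 132 pairs built from 95 reactions: a reaction energy shifts by 6.8 kcal/mol in the median, a difference by 0.6 kcal/mol (sizes only); eight in ten differences change by 1.6 kcal/mol at most; for the 87 pairs that can be ranked in the gas phase, the ranking in the conductor-like model of acetonitrile is the same in 79, reversed in none and too close to call in 8; this pair was itself counted.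

For one more pair from the class, estimate the difference in the conductor-like model of acetonitrile by the one in the gas phase; eight times out of ten the two lie within 1.6 kcal/mol; in 79 of the 87 ranked pairs the lower member stays the same; single reaction energies are shifted at least twice as much, 6.8 kcal/mol against 0.6 kcal/mol in the median; the accuracy of the continuum model is not what these counts test.

Held against that rule, this pair's difference changes by 1.6 kcal/mol, within the rule's 1.6 kcal/mol; the trifluoromethyl member stays the lower member, in the gas phase and in the conductor-like model of acetonitrile.

How often such an estimate holds was counted on some computed cases of the class; for further cases it may hold less often.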